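On seeing `C=CC[C@@H]1C[C@H:9]2[CH:2]=[N:5][C@@H:8]1[N:1]=[N:4]2>>C=CC[C@@H]1C[CH:9]=[CH:2][N:5]=[CH:8]1.[N:4]#[N:1]`, the forecaster thought of the driving force. The step drawn here, read from left to right, is a retro-Diels-Alder loss of dinitrogen from the bridged adduct of an azine and an alkene or allene. The forecaster reasoned that the dinitrogen triple bond and the conjugated ring should make that driving force large. It concluded that the saddle point should be early.

What does the drawing itself settle? The reactant is a bicycle with C9 and C8 as its bridgeheads. N4 and N1 form one bridge between them, and C2 and N5 form a second. The third bridge runs through a methylene carbon and the ring carbon that carries the allyl group. C9-N4 and N1-C8 break. C9-C2 and C8-N5 rise to double bonds, and N5-C2 drops to a single bond. N4 and N1 leave as dinitrogen, and a six-membered ring remains.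

Should the two breaking bonds stretch equally? The forecaster reasoned that they should differ. It reasoned that N5 could stabilise the positive character developing at C8 through its lone pair. The forecaster judged that C9 would have much less ability of that kind. The forecaster expected N1-C8 to be the longer bond at the saddle point, with C9-N4 stretched less.

And what should the climb cost? The forecaster reasoned that the N4-N1 double bond would have to become a triple bond while two carbon-nitrogen bonds came apart. The forecaster expected some help from the bicyclic fusion. From that cost and that help it inferred a figure for the barrier.

Each of these claims now needs its own evidence. A stretch means nothing without its starting point. What are the two bonds at the outset? The calculation has C9-N4 measuring 1.51 Å at the reactant end of the path and N1-C8 measuring 1.51 Å.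

How far has each one gone at the top of the path? Take the bonds one at a time. The optimised transition state has C9-N4 measuring 1.87 Å at the transition state. The forecast of 1.90 Å for C9-N4 came out 0.03 Å too long, which counts as a hit. The same structure has N1-C8 measuring 1.78 Å. The forecast of 2.12 Å for N1-C8 came out 0.34 Å too long.

How do the two stand against each other? N1-C8 at the transition state, 1.78 Å, is shorter than C9-N4, 1.87 Å. The forecast that N1-C8 would be the longer bond does not hold.

A length alone cannot tell how much bonding is left, so a second measure has to be defined. By bond order is meant the Wiberg bond order in the IAO basis, by charge the IAO charge, at B3LYP-D3(BJ)/def2-SVP. For the two breaking bonds, the bond order of C9-N4 at the transition state, 0.55, and that of N1-C8, 0.60, are about the same. Around the ring the transition state has a bond order of 1.26 for C9-C2 at the transition state and a bond order of 1.27 for C8-N5, next to a bond order of 1.57 for N5-C2. The departing pair of nitrogens shows a bond order of 2.34 for N4-N1.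

Are these values enough to place the saddle point along the path? Each bond still has to be measured against its own end point. Measured that way, C9-N4 has covered 41% of the way to its product bond order, and N1-C8 has covered 36% of the way to its product bond order. In the same terms, at the transition state, C9-N4 and N1-C8 are about equally far along. The two breaking bonds have made 39% of their change in bond order on average at the transition state. Over the whole route, along the path the bonds change in one stage. The blind forecast that the transition state would be early holds: the saddle point is early.

That leaves the energies, and their terms have to be fixed before any of them can be read. Unless something else is named, an energy here is an electronic energy at ωB97M-V/def2-TZVP on geometries from B3LYP-D3(BJ)/def2-SVP in the gas phase and a barrier is counted from the minimum at the reactant end of the path.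

What separates the two ends of the path? The calculation gives a -34.6 kcal/mol reaction energy between the minima at the two ends of the path, in electronic energy at ωB97M-V/def2-TZVP//B3LYP-D3(BJ)/def2-SVP in the gas phase.

The remaining question is the height of the climb between those ends. The computed profile has a barrier of 11.3 kcal/mol above the minimum at the reactant end of the path, in electronic energy at ωB97M-V/def2-TZVP//B3LYP-D3(BJ)/def2-SVP in the gas phase. The blind forecast of 28.0 kcal/mol for the barrier in electronic energy above the minimum at the reactant end of the path at ωB97M-V/def2-TZVP//B3LYP-D3(BJ)/def2-SVP in the gas phase came out 16.7 kcal/mol too high.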